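I start with the drawing: `C[C:2](=[CH2:9])[O:7][CH2:3][C:4]#[C:5]c1ccccc1Cl>>C[C:2]([CH2:9][C:5](c1ccccc1Cl)=[C:4]=[CH2:3])=[O:7]`. C2 carries a methyl group and is doubly bound to the methylene end C9. O7 links C2 to C3, a methylene group next to the alkyne carbons C4 and C5. C5 carries a benzene ring with a chlorine beside the point of attachment.

Now the changes. C9-C5 forms. O7-C3 breaks. C2-O7 rises to a double bond, and C9-C2 drops to a single bond. C3-C4 gains double-bond character, and C4-C5 drops from a triple to a double bond. The product has a ketone at C2 and the cumulated carbons C3, C4 and C5.

As drawn, from left to right, this step is a propargyl Claisen-type [3,3]-sigmatropic rearrangement to an allene.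

The reacting atoms C9, C2, O7, C3, C4 and C5 form a ring of six atoms at the transition state.

What should such a step cost? The forecaster reasoned that the rigid ring had to be reached while a strong carbon-oxygen bond was stretched. It reasoned that the alkyne would give no great help, since C5 had to bend toward C9. The forecaster expected the methyl on C2 and the aryl ring on C5 to lower the barrier somewhat. The forecaster judged the chlorine too remote to matter much.

And the energy of the whole step? The forecaster reasoned that swapping a carbon-carbon pi bond and a carbon-oxygen single bond for a carbon-oxygen double bond and a carbon-carbon single bond should pay strongly. It expected the methyl ketone to be a particularly stable carbonyl. It thought the allene should cost something against the alkyne. The forecaster concluded that the step should run clearly downhill.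

I need numbers now. Here the level is ωB97M-V/def2-TZVP//B3LYP-D3(BJ)/def2-SVP in the gas phase, energies are told in electronic energy and a barrier is measured from the reactant at its lowest located minimum, save where something else is named.

The calculation finds a barrier that comes to 31.8 kcal/mol above the reactant at its lowest located minimum, in electronic energy at ωB97M-V/def2-TZVP//B3LYP-D3(BJ)/def2-SVP in the gas phase.

The blind forecast of 31.0 kcal/mol for the barrier in electronic energy above the reactant at its lowest located minimum at ωB97M-V/def2-TZVP//B3LYP-D3(BJ)/def2-SVP in the gas phase was 0.8 kcal/mol too low, which counts as a hit.

I move on to the next kind of energy and reach a barrier that comes to 30.0 kcal/mol above the reactant at its lowest located minimum, in electronic energy with zero-point energy at ωB97M-V/def2-TZVP//B3LYP-D3(BJ)/def2-SVP in the gas phase. Enthalpy comes next, with a barrier that comes to 29.7 kcal/mol above the reactant at its lowest located minimum, in enthalpy at ωB97M-V/def2-TZVP//B3LYP-D3(BJ)/def2-SVP in the gas phase. Harmonic free energy brings a barrier that comes to 32.0 kcal/mol above the reactant at its lowest located minimum, in free energy (harmonic, 1 atm) at ωB97M-V/def2-TZVP//B3LYP-D3(BJ)/def2-SVP in the gas phase.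

Next I take the low modes. Grimme's treatment gives each vibration an entropy between that of a harmonic oscillator and that of a free rotor, closer to the rotor the softer the vibration, while zero-point energy and enthalpy stay harmonic. With it I reach a barrier that comes to 31.0 kcal/mol above the reactant at its lowest located minimum, in free energy (low modes after Grimme, 1 atm) at ωB97M-V/def2-TZVP//B3LYP-D3(BJ)/def2-SVP in the gas phase.

I change the standard state now. The harmonic count shows a barrier that comes to 32.0 kcal/mol above the reactant at its lowest located minimum, in free energy (harmonic, 1 M) at ωB97M-V/def2-TZVP//B3LYP-D3(BJ)/def2-SVP in the gas phase. The low-mode count shows a barrier that comes to 31.0 kcal/mol above the reactant at its lowest located minimum, in free energy (low modes after Grimme, 1 M) at ωB97M-V/def2-TZVP//B3LYP-D3(BJ)/def2-SVP in the gas phase.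

Where does the count begin? There is one molecule here, and so far my zero has been its lowest minimum. The end of the path is a starting point of its own. From there I have a barrier that comes to 29.2 kcal/mol above the minimum at the reactant end of the path, in electronic energy at ωB97M-V/def2-TZVP//B3LYP-D3(BJ)/def2-SVP in the gas phase.

Now I look at where the step leads. The path has a -23.6 kcal/mol reaction energy between the minima at the two ends of the path, in electronic energy at ωB97M-V/def2-TZVP//B3LYP-D3(BJ)/def2-SVP in the gas phase. It also has a -23.3 kcal/mol reaction energy between the minima at the two ends of the path, in electronic energy at B3LYP-D3(BJ)/def2-SVP in the gas phase. The step has a -21.5 kcal/mol reaction energy between the reactant and the product, each at its lowest located minimum, in electronic energy at ωB97M-V/def2-TZVP//B3LYP-D3(BJ)/def2-SVP in the gas phase.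

The blind forecast of -18.0 kcal/mol for the reaction energy in electronic energy between the reactant and the product, each at its lowest located minimum at ωB97M-V/def2-TZVP//B3LYP-D3(BJ)/def2-SVP in the gas phase was 3.5 kcal/mol too high.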